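`CS[C:2](=[S:8])[O:7][c:9]1ccccc1-c1ccoc1>>CS[C:2]([S:8][c:9]1ccccc1-c1ccoc1)=[O:7]`

`CS[C:2](=[S:8])[O:7][c:9]1ccccc1-c1ccc(Br)cc1>>CS[C:2]([S:8][c:9]1ccccc1-c1ccc(Br)cc1)=[O:7]`

One class holds both reactions shown: taken from left to right as drawn, either one is a 1,3 shift of an aryl group from oxygen to sulfur in O-aryl thiono compounds.

Same in both: a benzene ring carrying the reacting atom C9, and a central carbon, C2, with a methylsulfanyl group on it on each side of the arrow. Left-hand side, for the 3-furyl member and the 4-bromophenyl member alike: oxygen is the bridge, with O7 bonded to C9 and to C2, and S8 is the terminal atom, double-bonded to C2. Right-hand side: the roles are swapped, with S8 as the bridge between C9 and C2 and O7 as the terminal atom on C2. Bond bookkeeping, told once for both: C9-S8 forms and C9-O7 breaks. O7-C2 rises to a double bond, and C2-S8 drops to a single bond.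

The one thing changed from member to member is the aryl group on the benzene ring. On each side of the arrow it sits on the ring carbon next to C9, so its attachment point neighbours an atom whose bonds change. In the 3-furyl member that group is a five-membered furan ring, joined through a carbon that has no bond to the ring oxygen. In the 4-bromophenyl member it is a six-membered all-carbon ring, with the bromine further off, on the ring carbon opposite the link between the two rings.

Only the level changes; the reaction energies stay electronic and in the gas phase; reaction energies are ranked with their signs, the more negative being the lower, and not ranked at 1.0 kcal/mol or less apart; the structures of reactants and products were optimised once, at B3LYP-D3(BJ)/def2-SVP, and both levels use them; both reaction energies are defined alike: the difference between the reactant and the product, each at its lowest located minimum, with the left-hand side subtracted.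

For the reaction energy at B3LYP-D3(BJ)/def2-SVP the calculation returns -11.4 kcal/mol for the 3-furyl member and -12.8 kcal/mol for the 4-bromophenyl member; the two differ by 1.4 kcal/mol, with the 4-bromophenyl member the lower.

The 3-furyl member has a reaction energy of -14.0 kcal/mol at B3LYP-D3(BJ)/def2-TZVP, the 4-bromophenyl member one of -14.8 kcal/mol; the two differ by 0.8 kcal/mol: too close to call.

The 4-bromophenyl member's reaction energy less the 3-furyl member's equals the energy of an exchange on paper, in which the 4-bromophenyl member's reaction runs forwards and the 3-furyl member's backwards.

On going from B3LYP-D3(BJ)/def2-SVP to B3LYP-D3(BJ)/def2-TZVP the reaction energy of the 3-furyl member shifts by -2.6 kcal/mol, the one of the 4-bromophenyl member by -2.0 kcal/mol; that takes the difference from -1.4 kcal/mol to -0.8 kcal/mol: a change of 0.6 kcal/mol.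

In this class, where 160 pairs of 145 reactions are counted, the median sizes are 2.4 kcal/mol for the shift of a reaction energy and 0.1 kcal/mol for the change of a difference; in eight pairs out of ten the change stays at 0.4 kcal/mol or less; of 60 pairs with a lower member at B3LYP-D3(BJ)/def2-SVP, that member is still the lower at B3LYP-D3(BJ)/def2-TZVP in 51, the other one in none, and the call is too close in 9; the pairs counted for the class include this pair.

If a further pair from the class is to be judged, take the difference at B3LYP-D3(BJ)/def2-TZVP to be its value at B3LYP-D3(BJ)/def2-SVP: within 0.4 kcal/mol of that value eight times out of ten; the lower member stays the lower in 51 of 60 pairs that can be ranked; a difference changes by 0.1 kcal/mol in the median, a reaction energy on its own shifts by 2.4 kcal/mol: at least twice as much; whether either level is right in itself, these counts do not say.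

In this pair the difference changes by 0.6 kcal/mol, outside the rule's 0.4 kcal/mol; at B3LYP-D3(BJ)/def2-SVP the lower reaction energy belongs to the 4-bromophenyl member; at B3LYP-D3(BJ)/def2-TZVP the call is too close.

How often such an estimate holds was counted on some computed cases of the class; for further cases it may hold less often.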